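`Cl[C:3]#[CH:2].C[S:4][OH:6]`

The bonds to be made are C2-S4 and C3-H6, and the bond to be broken is O6-H6, in the reaction `Cl[C:3]#[CH:2].C[S:4][OH:6]>>C[S@@:4](/[CH:2]=[CH:3]/Cl)=[O:6]`. One partner is chloroethyne, a terminal alkyne: C2 carries a single hydrogen, C3 carries the chlorine atom, and a triple bond joins the two carbons. The other partner is methanesulfenic acid, in which S4 bears a methyl group and a single bond to O6, and O6 bears H6. The product is a vinyl sulfoxide. C3-C2 drops to a double bond; C2 now bears S4 and its own hydrogen, C3 now bears the chlorine atom and the former H6, and S4 and the chlorine atom stand on opposite sides of that double bond. S4, now a stereogenic centre, holds O6 by a double bond. This reaction's class has a card (a summary in numbers, counted over reactions of one class), which rests on 43 reactions of our own computing; each is, as drawn, a syn addition of a sulfenic acid to an alkyne over five centres, giving the vinyl sulfoxide; they all pair a terminal alkyne with methanesulfenic acid or another sulfenic acid; where a reaction has more than one path, the card counts the one that forms the new stereogenic double bond in the (E) form. Among the card's reactions the group on the triple bond and the group on the sulfur of a sulfenic acid change; that is all in which they differ as drawn. Electronic energies throughout, at ωB97M-V/def2-TZVP//B3LYP-D3(BJ)/def2-SVP in the gas phase; barriers are measured from the separated molecules. Eight of ten barriers of the card lie between 9.9 kcal/mol and 17.8 kcal/mol; the median is 14.5 kcal/mol. On its own members, one left out at a time, the card's estimate errs by 2.6 kcal/mol on the mean and stays within two kcal/mol for 42% of them. The card's estimate for this reaction, made without it, comes to 14.6 kcal/mol. 14.0 kcal/mol is the barrier from this reaction's own calculation. Held against the range that eight in ten of the card's barriers fill, this barrier lies inside it. By 0.6 kcal/mol the estimate is too high: a miss smaller than the card's mean error, 2.6 kcal/mol. At the saddle point, the card has C3-H6 between 1.41 Å and 1.57 Å in eight of ten reactions and estimates 1.49 Å; calculated: 1.56 Å; the card has C2-S4 between 2.28 Å and 2.38 Å in eight of ten reactions and estimates 2.33 Å; calculated: 2.39 Å; the card has O6-H6 between 1.09 Å and 1.19 Å in eight of ten reactions and estimates 1.14 Å; calculated: 1.09 Å.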